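In the bicyclic lactone `O=[C:8]1[O:2][C@H:1]2[CH:4]=[CH:6][C@@H:9]1[C@H](Br)C2`, three bridges join the bridgehead carbons C1 and C9. One bridge is the lactone unit: O2 sits on C1, while C8 carries the carbonyl oxygen and is bonded to C9. The second bridge is the carbon pair C4 and C6, joined by a double bond as drawn. The third holds a methylene group on C1 and a bromine-bearing carbon on C9. The reaction under discussion is `O=[C:8]1[C@H:9]2[C@H](Br)C[C@H:1]([CH:4]=[CH:6]2)[O:2]1>>O=[C:8]=[O:2].Br[C@@H]1C[CH:1]=[CH:4][CH:6]=[CH:9]1`. The step drawn here, read from left to right, is a retro-Diels-Alder loss of carbon dioxide from the bicyclic adduct of a 2-pyrone and an alkene. C1-O2 and C9-C8 break in this step. C9-C6, C4-C1 and O2-C8 rise to double bonds, and C6-C4 drops to a single bond.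

The forecaster reasoned that the extruded carbon dioxide would be a very stable fragment. It reasoned that one carbon-oxygen and one carbon-carbon single bond would be given up for two pi bonds at a net cost in bond energy. The forecaster thought that the conjugated diene would help somewhat. The forecaster assumed that the bromine would stay a spectator. The reaction energy should therefore lie below zero. For the barrier, the forecaster argued that both bonds would have to stretch considerably on the way up. It expected the oxygen in the breaking bond to ease the climb.

The setting, unless another is named: electronic energy, ωB97M-V/def2-TZVP//B3LYP-D3(BJ)/def2-SVP, the gas phase, with a barrier measured from the reactant at its lowest located minimum. The calculation finds a barrier that comes to 37.6 kcal/mol above the reactant at its lowest located minimum, in electronic energy at ωB97M-V/def2-TZVP//B3LYP-D3(BJ)/def2-SVP in the gas phase. The blind forecast of 32.0 kcal/mol for the barrier in electronic energy above the reactant at its lowest located minimum at ωB97M-V/def2-TZVP//B3LYP-D3(BJ)/def2-SVP in the gas phase proved 5.6 kcal/mol too low.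

The next kind of energy brings in the zero-point term and yields a barrier that comes to 35.1 kcal/mol above the reactant at its lowest located minimum, in electronic energy with zero-point energy at ωB97M-V/def2-TZVP//B3LYP-D3(BJ)/def2-SVP in the gas phase. The enthalpy of activation is the difference in heat content between the transition state and the reactant, with the thermal vibrational, rotational and translational terms included. This kind of energy gives a barrier that comes to 35.5 kcal/mol above the reactant at its lowest located minimum, in enthalpy at ωB97M-V/def2-TZVP//B3LYP-D3(BJ)/def2-SVP in the gas phase. Harmonic free energy gives a barrier that comes to 34.5 kcal/mol above the reactant at its lowest located minimum, in free energy (harmonic, 1 atm) at ωB97M-V/def2-TZVP//B3LYP-D3(BJ)/def2-SVP in the gas phase. The treatment of low modes after Grimme gives a barrier that comes to 34.6 kcal/mol above the reactant at its lowest located minimum, in free energy (low modes after Grimme, 1 atm) at ωB97M-V/def2-TZVP//B3LYP-D3(BJ)/def2-SVP in the gas phase. The other standard state carries a barrier that comes to 34.5 kcal/mol above the reactant at its lowest located minimum, in free energy (harmonic, 1 M) at ωB97M-V/def2-TZVP//B3LYP-D3(BJ)/def2-SVP in the gas phase, and with the Grimme treatment a barrier that comes to 34.6 kcal/mol above the reactant at its lowest located minimum, in free energy (low modes after Grimme, 1 M) at ωB97M-V/def2-TZVP//B3LYP-D3(BJ)/def2-SVP in the gas phase.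

The minimum at the reactant end of the path is a starting point of its own, and from there the count gives a barrier that comes to 37.7 kcal/mol above the minimum at the reactant end of the path, in electronic energy at ωB97M-V/def2-TZVP//B3LYP-D3(BJ)/def2-SVP in the gas phase.

The path ends at a reaction energy of -7.8 kcal/mol between the minima at the two ends of the path, in electronic energy at ωB97M-V/def2-TZVP//B3LYP-D3(BJ)/def2-SVP in the gas phase. The geometry method gives a reaction energy of -12.0 kcal/mol between the minima at the two ends of the path, in electronic energy at B3LYP-D3(BJ)/def2-SVP in the gas phase. Separation of the products gives a reaction energy of -4.5 kcal/mol between the separate, relaxed molecules of the two sides, in electronic energy at ωB97M-V/def2-TZVP//B3LYP-D3(BJ)/def2-SVP in the gas phase. The blind forecast of -12.0 kcal/mol for the reaction energy in electronic energy between the separate, relaxed molecules of the two sides at ωB97M-V/def2-TZVP//B3LYP-D3(BJ)/def2-SVP in the gas phase proved 7.5 kcal/mol too low.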